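The step as drawn is `COC(=O)[C:1]1=[CH:8]C[CH:9]=[CH:3]1.CCC[CH:4]=[O:5]>>CCC[C@@H:4]1[C@H:9]2C[C@H:8]([C:1](C(=O)OC)=[CH:3]2)[O:5]1`. The five-membered ring of the diene carries the ester group on C1, and C3 stands beside it. The two reacting ends, C8 and C9, each carry one hydrogen and are linked through a methylene group. In the aldehyde, C4 bears the propyl chain and a hydrogen and is double-bonded to O5. Two bonds form, C9-C4 and C8-O5. C3-C1 rises to a double bond, while C1-C8, C9-C3 and C4-O5 each drop to a single bond. As drawn, from left to right, this step is a hetero-Diels-Alder reaction of a diene with a heterodienophile. At the transition state the reacting atoms form a ring of six atoms, and the propyl group is endo.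

The forecaster reasoned that the ester group on C1 would withdraw electron density from the diene. It reasoned that an aldehyde carbonyl would be a weak partner without an acid catalyst, and it judged that the propyl chain would do nothing to polarize the carbonyl favourably. The forecaster concluded that the partners were mismatched, and it expected the mismatch to show in the barrier. For the overall energy, the forecaster reasoned that trading two pi bonds for two sigma bonds should release energy. It expected the strong carbon-oxygen pi bond of the aldehyde and the new bridged framework to hold that release back.

Unless something else is named, an energy here is an electronic energy at ωB97M-V/def2-TZVP on geometries from B3LYP-D3(BJ)/def2-SVP in the gas phase and a barrier is counted from the separated molecules. The saddle point presents a barrier of 20.3 kcal/mol in electronic energy above the separated molecules at ωB97M-V/def2-TZVP//B3LYP-D3(BJ)/def2-SVP in the gas phase. The blind forecast of 30.0 kcal/mol for the barrier in electronic energy above the separated molecules at ωB97M-V/def2-TZVP//B3LYP-D3(BJ)/def2-SVP in the gas phase came out 9.7 kcal/mol too high.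

The same saddle point carries other numbers once the kind of energy changes. Zero-point energy is the vibrational energy that a molecule keeps even in its lowest vibrational state. With that term included, the calculation has a barrier of 22.6 kcal/mol in electronic energy with zero-point energy above the separated molecules at ωB97M-V/def2-TZVP//B3LYP-D3(BJ)/def2-SVP in the gas phase. Next comes a barrier of 21.8 kcal/mol in enthalpy above the separated molecules at ωB97M-V/def2-TZVP//B3LYP-D3(BJ)/def2-SVP in the gas phase. Free energy brings two further choices, the treatment of the low modes and the standard state. The harmonic treatment gives a barrier of 35.8 kcal/mol in free energy (harmonic, 1 atm) above the separated molecules at ωB97M-V/def2-TZVP//B3LYP-D3(BJ)/def2-SVP in the gas phase. The other standard state brings a barrier of 33.9 kcal/mol in free energy (harmonic, 1 M) above the separated molecules at ωB97M-V/def2-TZVP//B3LYP-D3(BJ)/def2-SVP in the gas phase. The other treatment of the low modes leads to a barrier of 36.6 kcal/mol in free energy (low modes after Grimme, 1 atm) above the separated molecules at ωB97M-V/def2-TZVP//B3LYP-D3(BJ)/def2-SVP in the gas phase. Its counterpart at the other standard state is a barrier of 34.7 kcal/mol in free energy (low modes after Grimme, 1 M) above the separated molecules at ωB97M-V/def2-TZVP//B3LYP-D3(BJ)/def2-SVP in the gas phase.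

Turning from the kind of energy to the method, level after level on the same structures (the saddle point and the minima on both sides, from B3LYP-D3(BJ)/def2-SVP), the barrier in electronic energy above the separated molecules in the gas phase reads 17.4 kcal/mol at B3LYP-D3(BJ)/def2-SVP, 21.2 kcal/mol at M06-2X/def2-TZVP, 21.5 kcal/mol at ωB97X-D/6-311+G(d,p) and 20.3 kcal/mol at ωB97M-V/def2-TZVP. Taken one at a time, in electronic energy in the gas phase, the change from B3LYP-D3(BJ)/def2-SVP to M06-2X/def2-TZVP//B3LYP-D3(BJ)/def2-SVP raises the barrier, counted from the separated molecules, by 3.8 kcal/mol. Next, in electronic energy in the gas phase, the change from B3LYP-D3(BJ)/def2-SVP to ωB97X-D/6-311+G(d,p)//B3LYP-D3(BJ)/def2-SVP raises the barrier, counted from the separated molecules, by 4.1 kcal/mol.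

What remains is where the step leads. The path closes with a -6.1 kcal/mol reaction energy in electronic energy between the minima at the two ends of the path at ωB97M-V/def2-TZVP//B3LYP-D3(BJ)/def2-SVP in the gas phase. The starting method reports a -2.3 kcal/mol reaction energy in electronic energy between the minima at the two ends of the path at B3LYP-D3(BJ)/def2-SVP in the gas phase. The two sides show a -11.4 kcal/mol reaction energy in electronic energy between the separate, relaxed molecules of the two sides at ωB97M-V/def2-TZVP//B3LYP-D3(BJ)/def2-SVP in the gas phase. The blind forecast of -12.0 kcal/mol for the reaction energy in electronic energy between the separate, relaxed molecules of the two sides at ωB97M-V/def2-TZVP//B3LYP-D3(BJ)/def2-SVP in the gas phase came out 0.6 kcal/mol too low, which counts as a hit.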